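Notes to self on an oxygen-to-nitrogen alkyl shift, two members. Read the drawings before anything else. In the methyl member the reactant is `C[CH2:5][O:9]/[N:1]=N/N` and the product is `C[CH2:5]/[N+:1](=N\N)[O-:9]`. C5 is bonded to O9, and O9 is bonded to N1, which is doubly bonded to the next nitrogen of the chain. In the product C5 is bonded to N1, N1 carries a formal positive charge and O9 a formal negative one. So C5-N1 forms and C5-O9 breaks, and the three reacting atoms make a three-membered ring at the saddle point. The hydrogen member, `N/N=[N:1]/[O:9][CH3:5]>>N/N=[N+:1](/[O-:9])[CH3:5]`, has the same skeleton. The one change sits directly on C5, the atom that gains one bond and gives up another: a methyl group in one member, a hydrogen in the other. Nothing on O9, N1 or the rest of the nitrogen chain is touched.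

What would one guess from the drawings alone? The forecaster pictured C5 at the transition state as partly bonded to both O9 and N1. It reasoned that the bond to oxygen would be largely broken before the bond to nitrogen is well formed, so that C5 should carry some positive charge there. A methyl group on C5 was expected to feed electron density into that carbon and ease the transition state. The forecaster assumed that reactant and product would feel the extra group only slightly, so that the difference should show up at the transition state. The methyl member was therefore expected to migrate more readily, by a clear margin.

Conventions, needed for the energies: the level is B3LYP-D3/TZVP in the gas phase and the energies are given in electronic energy, unless something else is named; a barrier is counted from the reactant as the data set optimised it on its own. The energies are the RGD1 data set's own, at B3LYP-D3/TZVP; the set assigned each saddle point to its reaction with a trained classifier and reports no path followed from any of them at a DFT level; bond orders and charges are ours, at B3LYP-D3(BJ)/def2-SVP on the data set's geometries. For the pair itself, the calculation gives that the barrier in electronic energy at B3LYP-D3/TZVP in the gas phase (above the reactant as the data set optimised it on its own) of the methyl member lies 2.9 kcal/mol below that of the hydrogen member. On which member: the blind forecast that the methyl member would have the lower barrier holds: the barrier in electronic energy at B3LYP-D3/TZVP in the gas phase (above the reactant as the data set optimised it on its own) for the methyl member, 69.4 kcal/mol, is lower than that for the hydrogen member, 72.3 kcal/mol. On the size of the gap: the blind forecast of 2.5 kcal/mol for the gap by which the methyl member would lie below the other, both barriers taken in electronic energy at B3LYP-D3/TZVP in the gas phase (above the reactant as the data set optimised it on its own), came out 0.4 kcal/mol too small, which counts as a hit.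

Now the two saddle points side by side. For everything on bond orders and charges, the charges are IAO charges and the bond orders are of Wiberg's kind, in the IAO basis, at B3LYP-D3(BJ)/def2-SVP on the data set's geometries. The varied group stands on C5, and the forming bond is my next question. For C5-N1 the calculation gives that the share of its change in bond order that C5-N1 has made at the transition state of the methyl member, 45%, is smaller than that at the transition state of the hydrogen member, 51%. Within the methyl member, at the transition state of the methyl member, C5-N1 is less advanced than C5-O9. Next the charge on the migrating carbon: the charge on C5 at the transition state of the hydrogen member, -0.18 e, is more negative than that at the transition state of the methyl member, -0.02 e. By this measure, the forecaster's guess of some positive charge does not hold for the C5 atom itself. On the oxygen it is bonded to in the reactant, the charge on O9 at the transition state of the hydrogen member, -0.42 e, is more positive than that at the transition state of the methyl member, -0.45 e. For the remaining quantities, the two members are about the same in the share of its change in bond order that C5-O9 has made and the charge on N1, all at the transition state. On the position of the saddle point, the transition state is central in both members. Finally the two sides of the step: the reaction energy in electronic energy at B3LYP-D3/TZVP in the gas phase (between the molecules of the two sides, each as the data set optimised it on its own) for the hydrogen member, 9.1 kcal/mol, is lower than that for the methyl member, 10.3 kcal/mol.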